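In `C[C:5](=O)[OH:6].C/[CH:8]=[CH:9]/N>>C[C:5](=O)[C@@H:9](N)[C@H:8](C)[OH:6]`, the bonds to make are C5-C9 and O6-C8, and the bond to break is C5-O6. A class here gathers steps in which the same bonds change; in this step a carbon-carbon bond forms, a carbon-oxygen bond forms, a carbon-oxygen bond breaks and a carbon-carbon double bond becomes a single bond; its fellow members are steps that start from two molecules, from a public data set, recomputed here. In the steps of one class the same bonds change and the same ones share an atom; the members have at most 10 non-hydrogen atoms. One partner is acetic acid, `C[C:5](=O)[OH:6]`: C5 is its carboxyl carbon, bearing a methyl group, a carbonyl oxygen and the hydroxyl oxygen O6. The other is an enamine, `C/[CH:8]=[CH:9]/N`, a three-carbon chain with an amino group on the alkene. C8 bears the methyl group and one hydrogen, C9 bears the amino group and one hydrogen, and the methyl and amino groups stand trans across the double bond. C9-C8 drops to a single bond. At the saddle point the reacting atoms C5, O6, C8 and C9 form a ring of four atoms. The two molecules join into one open chain of five carbons, an amino alcohol that is also a ketone. In the product, `C[C:5](=O)[C@@H:9](N)[C@H:8](C)[OH:6]`, C5 is a ketone carbon bearing a methyl group, the carbonyl oxygen and C9. C9 is a stereocentre with the amino group, a hydrogen and the acetyl group on it, and C8 is a stereocentre with the methyl group, a hydrogen and the hydroxyl oxygen O6. Barriers from the separated molecules, in electronic energy, in the gas phase, on geometries optimised at B3LYP-D3(BJ)/def2-SVP. -3.0 kcal/mol: by so much this step's barrier moves from M06-2X/def2-TZVP, 59.4 kcal/mol, to ωB97M-V/def2-TZVP, 56.4 kcal/mol. In its class, 179 steps computed alike, the same change comes to -2.8 kcal/mol in the median and to between -4.1 kcal/mol and -1.7 kcal/mol in eight of ten: this step lies inside that span. An estimate for a next step of the class computed alike: its barrier at M06-2X/def2-TZVP and the class's median on top, 1.3 kcal/mol either way, for the barrier at ωB97M-V/def2-TZVP; eight of ten or more of the counted steps bear that out. With nothing added this step's barrier at M06-2X/def2-TZVP lies 3.0 kcal/mol from the one at ωB97M-V/def2-TZVP; the class's median brings it to 56.6 kcal/mol, which is 0.2 kcal/mol off: within the allowance. The 179 steps counted include this step.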